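The ethyl member starts from `CC/[C:7](=[N:4]\C)[N-:3][N+:6]#[C:1]c1ccccc1`. A phenyl group sits on C1, a methyl group on N4, and the ethyl group on C7, the carbon that links N4 to N3. N6, triple-bonded to C1, is bonded to N3, and this makes an open chain of five atoms running from C1 to N4. The cyano member, `C/[N:4]=[C:7](\C#N)[N-:3][N+:6]#[C:1]c1ccccc1`, is drawn with the same atoms in the same places, apart from one group: a cyano group stands on C7 in place of the ethyl group.

The reaction as drawn for the ethyl member is `CC/[C:7](=[N:4]\C)[N-:3][N+:6]#[C:1]c1ccccc1>>CC[c:7]1[n:4](C)[c:1](-c2ccccc2)[n:6][n:3]1`. C1 and N4 are the two ends of the new bond: C1-N4 forms and the chain closes. Both products, `CC[c:7]1[n:3][n:6][c:1](-c2ccccc2)[n:4]1C` and `C[n:4]1[c:7](C#N)[n:3][n:6][c:1]1-c1ccccc1`, carry a five-membered ring. No bond forms or breaks at C7 as drawn, yet C7 is bonded directly to N4, one end of the new bond: the change sits next to a reacting atom.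

What does this one change do to the height of the barrier? Does the transition state shift along the path, and does the step end at a different energy? Throughout, the level is ωB97M-V/def2-TZVP//B3LYP-D3(BJ)/def2-SVP in the gas phase, the energies are given in electronic energy and a barrier is counted from the reactant at its lowest located minimum, unless something else is named. In the calculation, going from the ethyl member to the cyano member raises the barrier in electronic energy above the reactant at its lowest located minimum at ωB97M-V/def2-TZVP//B3LYP-D3(BJ)/def2-SVP in the gas phase by 1.6 kcal/mol, from 3.6 kcal/mol to 5.2 kcal/mol.

Now the transition states. The bond to ask about is the one that the ring closure creates, C1-N4, with its end N4 next to C7, the carbon bearing the varied group. The bond orders are of Wiberg's kind, in the IAO basis, at B3LYP-D3(BJ)/def2-SVP. How much of its change in bond order has C1-N4 made at each saddle point? Side by side, the share of its change in bond order that C1-N4 has made at the transition state of the ethyl member, 11%, and that at the transition state of the cyano member, 12%, are about the same. Along the whole path, the transition state is early in both members.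

Where does each step end? For the two products, the reaction energy in electronic energy between the reactant and the product, each at its lowest located minimum at ωB97M-V/def2-TZVP//B3LYP-D3(BJ)/def2-SVP in the gas phase for the ethyl member, -63.6 kcal/mol, is lower than that for the cyano member, -60.2 kcal/mol.

One comparison remains, from the method that supplied the geometries: the barrier in electronic energy above the reactant at its lowest located minimum at B3LYP-D3(BJ)/def2-SVP in the gas phase for the cyano member, 6.2 kcal/mol, is higher than that for the ethyl member, 4.5 kcal/mol.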